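Study notes on this step, forecast first and calculation second. What the forecaster could see: the structures, the bonds that change, the level, the medium and the question asked. What it could not see: any number from the calculation.

The step as drawn: `O=c1o[cH:4][cH:9][cH:5][cH:3]1.COC(=O)[C:8]#[C:2]C(F)(F)F>>COC(=O)[C:8]1=[C:2](C(F)(F)F)[C@H:4]2OC(=O)[C@@H:3]1[CH:5]=[CH:9]2`. The step drawn here, read from left to right, is a Diels-Alder reaction of a 2-pyrone with an alkyne. Partner A is `O=c1[cH:3][cH:5][cH:9][cH:4]o1`, which bears C3, C4, C5 and C9, and partner B is `COC(=O)[C:8]#[C:2]C(F)(F)F`, which bears C2 and C8.

Reading around the ring of partner A from the carbonyl carbon gives the ring oxygen, C4, C9, C5, C3, and then the carbonyl carbon again. So C4 is bonded to the ring oxygen, and C3 is bonded to the carbonyl carbon. In partner B, C8 bears the ester group and C2 bears the trifluoromethyl group, with a triple bond between them. Two bonds form, C3-C8 and C4-C2. In the product the lactone bridge spans C4 and C3, C5-C9 rises to a double bond, and C8-C2 is drawn double.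

The forecaster mistakenly reasoned that the position next to the ring oxygen would make C4 the nucleophilic end of the diene, when donation from that oxygen in fact makes C3 the nucleophilic end. It reasoned, also mistakenly, that C3 would be comparatively electron-poor next to the carbonyl, when C4 is in fact the electron-poor end. The forecaster argued that conjugation with the ester carbonyl would drain density most strongly from the remote carbon C2. The forecaster concluded that C4 would reach for C2 as the most electrophilic alkyne carbon and that C4-C2 would be clearly advanced over C3-C8 at the transition state. It guessed a length for each of the two, with C4-C2 the shorter.

The forecaster reasoned that the pyrone would be a modestly reactive diene and that the two acceptors would strongly activate the alkyne. The forecaster reasoned that the loss of translational and rotational freedom in a bimolecular association would come on top of the electronic cost. From those two parts the forecaster inferred a free-energy barrier. The forecaster judged that the transition state would be central. It reasoned that neither forming bond would be near its final length and that the diene would be only partly bent.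

On to the computed path. The path runs in one stage, and the saddle point has a single imaginary frequency of 408i cm-1.

Start at the bond to C2. The product has C4-C2 at 1.53 Å at the product end of the path, and the saddle point has C4-C2 at 2.12 Å at the transition state. The forecast of 2.12 Å for C4-C2 is exactly the calculated value and counts as a hit.

For the bond to C8, the optimised product carries C3-C8 at 1.53 Å at the product end of the path, while the saddle point carries C3-C8 at 2.36 Å at the transition state. The forecast of 2.50 Å for C3-C8 is 0.14 Å longer than the calculated value and counts as a hit.

Energy comes next, and the convention needs fixing. Energies are given in free energy (low modes after Grimme, 1 M) at B3LYP-D3(BJ)/def2-TZVP//B3LYP-D3(BJ)/def2-SVP in the gas phase, unless something else is named, and a barrier is counted from the separated molecules. Orbitals go ahead of the barriers in these notes. Partner A has the HOMO of partner A at -6.7 eV at B3LYP-D3(BJ)/def2-SVP and the LUMO of partner A at -1.9 eV at B3LYP-D3(BJ)/def2-SVP. Partner B has the HOMO of partner B at -8.4 eV at B3LYP-D3(BJ)/def2-SVP and the LUMO of partner B at -2.1 eV at B3LYP-D3(BJ)/def2-SVP. The gap from the HOMO of partner B to the LUMO of partner A at B3LYP-D3(BJ)/def2-SVP, 6.5 eV, is larger than the gap from the HOMO of partner A to the LUMO of partner B at B3LYP-D3(BJ)/def2-SVP, 4.6 eV.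

What does the saddle point cost in electronic terms, partner by partner? The 17.7 kcal/mol of electronic energy to distort partner A, the 13.1 kcal/mol of electronic energy to distort partner B and the electronic interaction energy of -19.3 kcal/mol between them add up to the barrier of 11.5 kcal/mol in electronic energy above the separated molecules at B3LYP-D3(BJ)/def2-SVP in the gas phase. Across the whole step, the calculation arrives at a -19.3 kcal/mol reaction energy in free energy (low modes after Grimme, 1 M) between the separate, relaxed molecules of the two sides at B3LYP-D3(BJ)/def2-TZVP//B3LYP-D3(BJ)/def2-SVP in the gas phase.

Now the barrier in free energy, across the functionals and basis sets. On the geometries optimised at B3LYP-D3(BJ)/def2-SVP, the saddle point's and those of the minima on both sides, the barrier in free energy (low modes after Grimme, 1 M) above the separated molecules in the gas phase comes to 25.1 kcal/mol at B3LYP-D3(BJ)/def2-SVP, 24.4 kcal/mol at B3LYP-D3(BJ)/6-31G(d), 25.7 kcal/mol at PBE0-D3(BJ)/def2-TZVP, 32.6 kcal/mol at ωB97X-D/def2-TZVP and 28.9 kcal/mol at B3LYP-D3(BJ)/def2-TZVP. The blind forecast of 28.0 kcal/mol for the barrier in free energy (low modes after Grimme, 1 M) above the separated molecules at B3LYP-D3(BJ)/def2-TZVP//B3LYP-D3(BJ)/def2-SVP in the gas phase lies 0.9 kcal/mol under the calculated value and counts as a hit.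

Final question: what do the bonds look like at the saddle point? The charges are IAO charges and the bond orders are of Wiberg's kind, in the IAO basis, at B3LYP-D3(BJ)/def2-SVP. The two forming bonds show C4-C2 with a bond order of 0.37 at the transition state and C3-C8 with a bond order of 0.27. The old alkyne link shows C8-C2 with a bond order of 2.35. Inside partner A, the ring has C5-C9 with a bond order of 1.44, C3-C5 with a bond order of 1.43 and C9-C4 with a bond order of 1.35. Between the partners, partner A has given up 0.13 e of charge at the transition state. C4-C2 has made 37% of its change in bond order at the transition state, and C3-C8 has made 27% of its change in bond order. The saddle point has a synchronicity of 0.84 at the transition state. On average the two forming bonds stand at 32% of their change in bond order at the transition state. The blind forecast that the transition state would be central does not hold: this is an early transition state. For steps of this kind the more reliable ωB97M-V/def2-TZVP puts the reaction energy about 9 kcal/mol lower than B3LYP-D3(BJ)/def2-TZVP does, which would make it about -28 kcal/mol in free energy for this step. For steps of this kind ωB97M-V/def2-TZVP puts the barrier about 3 kcal/mol lower than ωB97X-D/def2-TZVP does.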